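In `CS[c:3]1o[cH:7][cH:1][cH:6]1.CC(=O)OC[CH:2]=[O:9]>>CS[C@:3]12O[C@H:7]([CH:1]=[CH:6]1)[C@@H:2](COC(C)=O)[O:9]2` the bonds to be made are C7-C2 and C3-O9. The step drawn here, read from left to right, is a hetero-Diels-Alder reaction of a diene with a heterodienophile. C7 and C3 are the two carbons joined to the oxygen of the five-membered ring, and C3 carries the methylthio group. C2 is the aldehyde carbon, and it bears the acetoxymethyl group. No drawn bond has to break outright. C2-O9 drops to a single bond. In the ring, C7-C1 and C6-C3 drop to single bonds, and C1-C6 rises to a double bond. In the product the ring oxygen bridges C3 and C7. At the saddle point the reacting atoms form a ring of six atoms, and its shape is exo, with the acetoxymethyl group as the reference group. This saddle point and the minima on both sides were optimised at B3LYP-D3(BJ)/def2-SVP in the gas phase; each further level is a single point on those geometries. What does a change of level do to the barrier of this one saddle point? How high is that barrier at each level? And what separates the two sides of the reaction?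

Here the level is B3LYP-D3(BJ)/def2-SVP in the gas phase, energies are told in electronic energy and a barrier is measured from the separated molecules, save where something else is named. The shifts come first, one single-point level at a time. From B3LYP-D3(BJ)/def2-SVP to M06-2X/def2-TZVP//B3LYP-D3(BJ)/def2-SVP the barrier, counted from the separated molecules, rises by 4.8 kcal/mol; both barriers are in electronic energy in the gas phase. The other single point uses a different functional with a different basis set. From B3LYP-D3(BJ)/def2-SVP to ωB97X-D/6-311+G(d,p)//B3LYP-D3(BJ)/def2-SVP the barrier, counted from the separated molecules, rises by 3.5 kcal/mol; both barriers are in electronic energy in the gas phase. The barriers themselves come next, with the levels in the same order. The barrier in electronic energy above the separated molecules in the gas phase, always with the saddle point and the minima on both sides as optimised at B3LYP-D3(BJ)/def2-SVP, comes to 16.1 kcal/mol at B3LYP-D3(BJ)/def2-SVP, 20.9 kcal/mol at M06-2X/def2-TZVP and 19.6 kcal/mol at ωB97X-D/6-311+G(d,p).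

Now the reaction energies for the step as drawn, again level by level. The optimised minima give a 2.0 kcal/mol reaction energy at B3LYP-D3(BJ)/def2-SVP in the gas phase, in electronic energy, between the separate, relaxed molecules of the two sides. Next comes a 1.5 kcal/mol reaction energy at M06-2X/def2-TZVP//B3LYP-D3(BJ)/def2-SVP in the gas phase, in electronic energy, between the separate, relaxed molecules of the two sides. The series closes with a 1.6 kcal/mol reaction energy at ωB97X-D/6-311+G(d,p)//B3LYP-D3(BJ)/def2-SVP in the gas phase, in electronic energy, between the separate, relaxed molecules of the two sides.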